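`CC(C)[C:5]#[N+:7][O-:8].C/[CH:2]=[CH:1]/C=O>>CC(C)[C:5]1=[N:7][O:8][C@@H:2](C)[C@@H:1]1C=O`

`CC(C)[C:5]#[N+:7][O-:8].C/[CH:2]=[CH:1]/Cl>>CC(C)[C:5]1=[N:7][O:8][C@@H:2](C)[C@@H:1]1Cl`

The two reactions shown share their class: either one, taken from left to right as drawn, is a 1,3-dipolar cycloaddition of a nitrile oxide to an alkene.

The formyl member and the chloro member share their nitrile oxide, `CC(C)[C:5]#[N+:7][O-:8]`: an isopropyl group on C5, a triple bond from C5 to N7, and O8 on N7, with a formal positive charge on N7 and a formal negative charge on O8. Beside it on the left-hand side stands an alkene with a methyl group on C2: `C/[CH:2]=[CH:1]/C=O` in the formyl member, `C/[CH:2]=[CH:1]/Cl` in the chloro member. The right-hand side of each reaction holds one molecule, `CC(C)[C:5]1=[N:7][O:8][C@@H:2](C)[C@@H:1]1C=O` and `CC(C)[C:5]1=[N:7][O:8][C@@H:2](C)[C@@H:1]1Cl` respectively, with a five-membered ring of C5, N7, O8, C2 and C1. Two bonds are new there: C5-C1 and O8-C2. No bond is gone outright. C1-C2 drops to a single bond, C5-N7 is a double bond where the left-hand side has a triple bond, and the two formal charges are gone. The one group that is changed is the substituent on C1: a formyl group in the formyl member, a chlorine atom in the chloro member. On both sides it stands on C1, itself an atom whose bonds change: an alkene carbon on the left-hand side, a ring carbon bonded to C5 and C2 on the right-hand side.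

What is compared throughout is the electronic reaction energy in the gas phase; one definition serves both members: right-hand side less left-hand side, taken between the separate, relaxed molecules of the two sides; reactants and products keep the structures optimised at B3LYP-D3(BJ)/def2-SVP, at whichever level their energy is computed; two reaction energies within 1.0 kcal/mol of each other are too close to call; otherwise the more negative one is named as the lower. Taken at B3LYP-D3(BJ)/def2-SVP, the reaction energy is -38.7 kcal/mol in the formyl member's case and -44.6 kcal/mol in the chloro member's; the two differ by 5.9 kcal/mol, with the chloro member the lower. The formyl member's reaction energy at B3LYP-D3(BJ)/def2-TZVP amounts to -33.1 kcal/mol, the chloro member's to -39.5 kcal/mol; the chloro member's reaction energy is the lower of the two, by 6.4 kcal/mol. On paper, the chloro member's reaction forwards and the formyl member's backwards add up to an exchange, whose energy is the chloro member's reaction energy less the formyl member's. Putting B3LYP-D3(BJ)/def2-TZVP in place of B3LYP-D3(BJ)/def2-SVP shifts the formyl member's reaction energy by +5.6 kcal/mol and the chloro member's by +5.1 kcal/mol: the difference goes from -5.9 kcal/mol to -6.4 kcal/mol, a change of 0.5 kcal/mol. For this class the count runs over 865 pairs, which draw on 961 reactions: this change of level shifts a reaction energy by 4.4 kcal/mol and the difference within a pair by 0.5 kcal/mol, median sizes; in eight pairs out of ten the difference changes by at most 0.9 kcal/mol; a lower member is named at B3LYP-D3(BJ)/def2-SVP in 624 pairs; at B3LYP-D3(BJ)/def2-TZVP that member stays lower in 541, gives way in none, and the call is too close in 83; that count includes this pair. In the case of one more pair from this class, the difference at B3LYP-D3(BJ)/def2-SVP serves as the estimate at B3LYP-D3(BJ)/def2-TZVP, to within 0.9 kcal/mol eight times out of ten; the ranking is kept in 541 of 624 ranked pairs; the 0.5 kcal/mol of a difference compares with 4.4 kcal/mol for a reaction energy on its own: at least double; agreement between the two settings is counted; the accuracy of either level is a separate matter. This pair's own difference changes by 0.5 kcal/mol between the two settings, within the rule's 0.9 kcal/mol; the ranking is the same both times: the chloro member lies lower at B3LYP-D3(BJ)/def2-SVP and at B3LYP-D3(BJ)/def2-TZVP.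

How often such an estimate holds was counted on some computed cases of the class; for further cases it may hold less often.

The reaction energies are better taken from ωB97M-V/def2-TZVP, which on the same geometries gives -44.9 kcal/mol for the formyl member and -49.9 kcal/mol for the chloro member.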